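Bonds to make and break, labels as in `Br[C:4]#[N+:8][O-:6].[CH2:7]=[S:3]>>Br[C:4]1=[N:8][O:6][CH2:7][S:3]1`. As drawn, from left to right, this step is a 1,3-dipolar cycloaddition of a nitrile oxide to a thiocarbonyl group. C4-S3 and O6-C7 are the two new bonds, and neither partner gives up an atom. Left side, molecule one: `[O-:6][N+:8]#[C:4]Br` is an open chain, bromine on C4, C4 triply bonded to N8, N8 bonded to O6; N8 carries the formal plus charge and O6 the formal minus charge. Left side, molecule two: `[CH2:7]=[S:3]` is thioformaldehyde, with C7 bearing two hydrogens and double-bonded to S3. C4-N8 drops to a double bond, and S3-C7 drops to a single bond. Right side: `Br[C:4]1=[N:8][O:6][CH2:7][S:3]1` is one neutral five-membered ring, with the atoms in the order C4, N8, O6, C7, S3, and the bromine is its only substituent besides the two hydrogens. One set of geometries, optimised at B3LYP-D3(BJ)/def2-SVP, serves both levels; by reaction energy is meant the difference between the separate, relaxed molecules of the two sides; all energies are electronic energies in the gas phase. At B3LYP/def2-SVP this step's reaction energy is -43.0 kcal/mol; at B3LYP-D3(BJ)/def2-SVP it is -48.1 kcal/mol, a shift of -5.1 kcal/mol. For this class (71 counted steps), the shift has its median at -6.8 kcal/mol; -7.9 kcal/mol to -5.3 kcal/mol holds eight of ten; this step is among those counted and lies over that span. With a further step of this class in hand, the estimate of the reaction energy at B3LYP-D3(BJ)/def2-SVP is the value at B3LYP/def2-SVP less 6.8 kcal/mol; the margin is 1.5 kcal/mol, as far as that span reaches from the median; it is the shift's spread that the margin measures: how near either level comes to the true value is another matter. Applied to this step, the rule turns -43.0 kcal/mol into -49.8 kcal/mol (less 6.8 kcal/mol), where B3LYP-D3(BJ)/def2-SVP gives -48.1 kcal/mol; 1.7 kcal/mol apart, outside the margin. This step's reaction energy is better taken from ωB97M-V/def2-TZVP, which on the same geometries gives -56.3 kcal/mol.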